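`C[C:3]#[N+:8][N-:7][C:9](c1cccc(F)c1)=[C:10](C)[CH3:4]`

Let us start at the board with what is attached to what. C3 carries a methyl group and is triply bonded to N8, which bears the formal plus charge. N8 is joined to N7, which bears the formal minus charge, and N7 is joined to C9. On C9 sits a phenyl ring with a fluorine at its meta position, and C9 is double-bonded to C10. C10 holds two methyl groups; one of them is C4, and H4 is one of its hydrogens. Now the step as drawn, with both sides on the board: `C[C:3]#[N+:8][N-:7][C:9](c1cccc(F)c1)=[C:10](C)[CH3:4]>>C/[CH:3]=[N:8]/[N:7]=[C:9](/c1cccc(F)c1)[C:10](C)=[CH2:4]`

Reading the two sides against each other, we see H4 leave C4 and end up on C3. The H4-C3 bond forms and the H4-C4 bond breaks. Along the chain, C4-C10 rises to a double bond, C9-N7 rises to a double bond, and C10-C9 drops to a single bond. N8-C3 is drawn triple on the left and double on the right. The step drawn here, read from left to right, is a [1,6] shift of hydrogen from a methyl group, cis to the dipole on the far carbon of the vinyl group, to the nitrile carbon of an N-vinyl nitrile imine, giving an azine. This shift is one of two rival steps of this nitrile imine, and this calculation does not show it to beat the other, ring closure to a 4H-pyrazole.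

The saddle point and the minima on both sides are optimised at B3LYP-D3(BJ)/def2-SVP, and each other level we discuss is a single point on those geometries. How high is the barrier at the level of the optimisation? What do the two single points give for it? And what reaction energy comes with each level? For the whole discussion, unless something else is named, an energy here is an electronic energy at B3LYP-D3(BJ)/def2-SVP in the gas phase and a barrier is counted from the reactant at its lowest located minimum.

On the structures as optimised, the calculation starts us off with a barrier that comes to 22.5 kcal/mol in electronic energy above the reactant at its lowest located minimum at B3LYP-D3(BJ)/def2-SVP in the gas phase. Our next level, a single point, brings a barrier that comes to 25.9 kcal/mol in electronic energy above the reactant at its lowest located minimum at M06-2X/def2-TZVP//B3LYP-D3(BJ)/def2-SVP in the gas phase. The remaining single point has a barrier that comes to 24.5 kcal/mol in electronic energy above the reactant at its lowest located minimum at ωB97X-D/def2-TZVP//B3LYP-D3(BJ)/def2-SVP in the gas phase.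

Now we turn to the right-hand end of the drawing, where the azine stands. What separates it from the nitrile imine we began with? The optimised structures give a reaction energy that comes to -21.0 kcal/mol in electronic energy between the reactant and the product, each at its lowest located minimum at B3LYP-D3(BJ)/def2-SVP in the gas phase. Our next level has a reaction energy that comes to -23.8 kcal/mol in electronic energy between the reactant and the product, each at its lowest located minimum at M06-2X/def2-TZVP//B3LYP-D3(BJ)/def2-SVP in the gas phase. The remaining single point brings a reaction energy that comes to -24.6 kcal/mol in electronic energy between the reactant and the product, each at its lowest located minimum at ωB97X-D/def2-TZVP//B3LYP-D3(BJ)/def2-SVP in the gas phase.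

Back to the saddle point, then, and to the barrier we wrote down at the start of our list. What lies between that entry and each single point? We take the levels in the same order as before. Set against B3LYP-D3(BJ)/def2-SVP, M06-2X/def2-TZVP//B3LYP-D3(BJ)/def2-SVP raises the barrier, counted from the reactant at its lowest located minimum, by 3.4 kcal/mol; both barriers are in electronic energy in the gas phase. For the remaining level, set against B3LYP-D3(BJ)/def2-SVP, ωB97X-D/def2-TZVP//B3LYP-D3(BJ)/def2-SVP raises the barrier, counted from the reactant at its lowest located minimum, by 2.0 kcal/mol; both barriers are in electronic energy in the gas phase.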